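The bonds to make and break can all be read from the drawing: `CC(C)[C:3]#[N+:7][O-:9].C/[CH:5]=[N:8]/C>>CC(C)[C:3]1=[N:7][O:9][C@H:5](C)[N:8]1C`. The step drawn here, read from left to right, is a 1,3-dipolar cycloaddition of a nitrile oxide to an imine.

One molecule, `CC(C)[C:3]#[N+:7][O-:9]`, is a short chain: an isopropyl group on C3, C3 triple-bonded to N7, and N7 bonded to O9. N7 carries the formal positive charge and O9 the formal negative one. The other molecule, `C/[CH:5]=[N:8]/C`, has a double bond between C5 and N8. C5 bears one hydrogen and a methyl group, and N8 bears a methyl group.

Two new bonds have to be made, and each joins one molecule to the other. C3-N8 forms between the carbon carrying the isopropyl group and the imine nitrogen. O9-C5 forms between the negatively charged oxygen and the imine carbon. What gets broken, in drawing terms, is one link of each multiple bond: C3-N7 drops to a double bond, and N8-C5 drops to a single bond.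

The product, `CC(C)[C:3]1=[N:7][O:9][C@H:5](C)[N:8]1C`, holds a new ring through C3, N7, O9, C5 and N8, and it has no formal charges. C5 is now a stereocentre bearing hydrogen, a methyl group, O9 and N8. N8 bears its methyl group, C3 and C5, and O9 links N7 to C5.

In this class two molecules meet at the saddle point; its barriers here are measured from the separated molecules, at B3LYP-D3(BJ)/def2-SVP, on that level's own geometries and harmonic frequencies, each gas ideal at 1 atm, 298.15 K. A Gibbs free energy of activation adds to the electronic barrier the changes in zero-point energy, thermal enthalpy and, times minus the temperature, entropy. This step's correction, +13.1 kcal/mol, is the barrier in free energy, 19.1 kcal/mol, less the electronic barrier, 6.0 kcal/mol. The entropy term alone comes to +12.7 kcal/mol: at the saddle point two molecules move as one unit, and free motion has turned into vibration. Among 76 steps of this class the correction runs from +11.8 kcal/mol to +14.5 kcal/mol in four cases of five, with +13.3 kcal/mol as its median; the step told here lies inside that range. To estimate a further step of this class, add 13.3 kcal/mol to its electronic barrier and expect to be within 1.5 kcal/mol, as for at least four in five counted steps. 6.0 kcal/mol plus 13.3 kcal/mol makes 19.3 kcal/mol; computed: 19.1 kcal/mol; the gap, 0.2 kcal/mol, lies inside the margin.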